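The two partners are drawn as `CC[C:4]#[N+:5][O-:8]` and `CC[C:9]#[C:1]C`. In the first, C4 bears an ethyl group and is joined by a triple bond to N5, and N5 in turn carries O8, which has the formal negative charge. In the second, a triple bond runs between C9, which bears an ethyl group, and C1, which bears a methyl group. Nothing else tells C9 and C1 apart as drawn.

C4 must bond to one alkyne carbon and O8 to the other. That leaves two orientations. Path 2 joins C4 to C9 and O8 to C1, as drawn in `CC[C:4]#[N+:5][O-:8].CC[C:9]#[C:1]C>>CC[c:4]1[n:5][o:8][c:1](C)[c:9]1CC`. Path 1 joins C4 to C1 and O8 to C9, as drawn in `CC[C:4]#[N+:5][O-:8].CC[C:9]#[C:1]C>>CC[c:4]1[n:5][o:8][c:9](CC)[c:1]1C`. Either way a five-membered ring results, built from C4, N5, O8 and both alkyne carbons, and both triple bonds are gone from the drawn product. In the ring from path 2, the ethyl-bearing C4 stands next to the ethyl-bearing C9, and the methyl-bearing C1 is bonded to O8. In the ring from path 1, the ethyl-bearing C4 stands next to the methyl-bearing C1, and the ethyl-bearing C9 is bonded to O8.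

From the structures alone one would expect the two alkyne ends to be nearly alike. The forecaster reasoned that ethyl and methyl should be alkyl donors of nearly equal strength. The forecaster thought that any difference should come from the ethyl group on C4 meeting the ethyl-bearing C9 in path 2. The forecaster expected that the two barriers would come out about the same.

Unless the sentence names something else, read every energy as electronic energy at ωB97M-V/def2-TZVP on geometries from B3LYP-D3(BJ)/def2-SVP in the gas phase and every barrier as measured from the separated molecules. The blind forecast that the two barriers would come out about the same holds: the barrier in electronic energy above the separated molecules at ωB97M-V/def2-TZVP//B3LYP-D3(BJ)/def2-SVP in the gas phase on path 1, 17.1 kcal/mol, and that on path 2, 16.8 kcal/mol, are about the same.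

By bond order is meant the Wiberg bond order in the IAO basis, by charge the IAO charge, at B3LYP-D3(BJ)/def2-SVP. The reacting atoms form a ring of five atoms at the transition state of each path. Along path 2 the calculation has two new bonds in the making: C4-C9 has made 21% of its change in bond order at the transition state of path 2, and O8-C1 has made 16% of its change in bond order. Path 1 comes next: C4-C1 has made 22% of its change in bond order at the transition state of path 1, and O8-C9 has made 17% of its change in bond order. C4-C1 and O8-C9 are about equally far along at the transition state of path 1. Across the pair, the transition state is early in both paths.

Set side by side, the barrier in electronic energy above the separated molecules at ωB97M-V/def2-TZVP//B3LYP-D3(BJ)/def2-SVP in the gas phase of path 2 and that of path 1 lie 0.3 kcal/mol apart, which counts as about the same. Path 2 and path 1 lie too close to name a winner.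

What of the atoms at the transition states? The two paths are about the same in the charge on C4 and the charge on O8, all at the transition state. The alkyne carbons are where the two paths exchange roles. Path 2 shows C9 with a charge of -0.10 e at the transition state of path 2 and C1 with a charge of -0.01 e. Path 1 shows C1 with a charge of -0.10 e at the transition state of path 1 and C9 with a charge of -0.01 e.

The two rings remain to be compared. The reaction energy in electronic energy between the separate, relaxed molecules of the two sides at ωB97M-V/def2-TZVP//B3LYP-D3(BJ)/def2-SVP in the gas phase on path 1, -82.7 kcal/mol, and that on path 2, -82.7 kcal/mol, are about the same. One pair of barriers is still open: the barrier in electronic energy above the separated molecules at B3LYP-D3(BJ)/def2-SVP in the gas phase on path 1, 12.9 kcal/mol, and that on path 2, 12.6 kcal/mol, are about the same.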